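We begin with what hangs on the reacting atoms, so let us draw `[CH2:5]=[NH+:9][CH2-:4].COC[CH:6]=[CH2:1]>>COC[C@H:6]1[CH2:4][NH:9][CH2:5][CH2:1]1` on the board. The three-atom partner `[CH2:5]=[NH+:9][CH2-:4]` has nothing but hydrogens on its two carbons, C4 and C5, with N9 between them. The alkene `[CH2:1]=[CH:6]COC` ends in a bare methylene at C1, and C6 carries the methoxymethyl group, whose oxygen stands one carbon away from C6. In the other member the alkene is `[CH2:1]=[CH:6]C`, and C6 carries a methyl group. Two bonds form, C4-C6 and C5-C1, and a five-membered ring closes. The varied group sits on C6, an atom that gains a bond.

The forecaster reasoned that this dipole would react best with an alkene whose vacant orbital had been pulled down. The forecaster expected a methyl group to push electrons into the double bond and leave that orbital alone. The forecaster reasoned that the ether oxygen would withdraw electrons inductively and make the alkene a slightly better acceptor. The forecaster thought the oxygen could also approach the hydrogen on N9, and it reasoned that such a contact would bring some stabilisation. It expected the larger group to take back part of this gain. The forecaster concluded that the methoxymethyl member would have the lower barrier, and it guessed a value for the gap.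

The level is ωB97M-V/def2-TZVP//B3LYP-D3(BJ)/def2-SVP in the gas phase, the energies are given in electronic energy and a barrier is counted from the separated molecules, unless something else is named. The blind forecast that the methoxymethyl member would have the lower barrier holds: the barrier in electronic energy above the separated molecules at ωB97M-V/def2-TZVP//B3LYP-D3(BJ)/def2-SVP in the gas phase for the methoxymethyl member, 0.0 kcal/mol, is lower than that for the methyl member, 1.7 kcal/mol. On the size of the gap, the blind forecast of 1.5 kcal/mol for the gap by which the methoxymethyl member would lie below the other, both barriers taken in electronic energy above the separated molecules at ωB97M-V/def2-TZVP//B3LYP-D3(BJ)/def2-SVP in the gas phase, came out 0.2 kcal/mol too small, which counts as a hit. Between the two members, the barrier in electronic energy above the separated molecules at ωB97M-V/def2-TZVP//B3LYP-D3(BJ)/def2-SVP in the gas phase of the methoxymethyl member lies 1.7 kcal/mol below that of the methyl member.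

Now we look inside each transition state. Bond orders are Wiberg bond orders in the IAO basis and charges are IAO charges, at B3LYP-D3(BJ)/def2-SVP. The group sits on C6. The bond to ask about is C4-C6, with C5-C1 as its partner. At the transition state of the methoxymethyl member, C5-C1 and C4-C6 are about equally far along. Turning to the other member, C5-C1 and C4-C6 are about equally far along at the transition state of the methyl member. The transition state is early in both members.

We stay for a moment on the carbon that carries the group, where the charge on C6 at the transition state of the methoxymethyl member, -0.18 e, is more negative than that at the transition state of the methyl member, -0.14 e. For the remaining measures of the two structures, the two members are about the same in the mean share of their change in bond order that the two forming bonds have made, the charge on C5, the charge on C4, the charge on C1 and the synchronicity, all at the transition state.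

Where does the step end? The ring closes to `COC[C@@H]1CCNC1` in one member and to `C[C@H]1CCNC1` in the other. The reaction energy in electronic energy between the separate, relaxed molecules of the two sides at ωB97M-V/def2-TZVP//B3LYP-D3(BJ)/def2-SVP in the gas phase for the methoxymethyl member, -73.9 kcal/mol, is lower than that for the methyl member, -72.0 kcal/mol.

Last we turn to the barriers from the method that gave the geometries, and the barrier in electronic energy above the separated molecules at B3LYP-D3(BJ)/def2-SVP in the gas phase for the methyl member, -0.5 kcal/mol, is higher than that for the methoxymethyl member, -2.6 kcal/mol.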